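`CC/[CH:7]=[N+:1](/C)[CH2-:5].CS[C:8]#[CH:4]`

What do the atoms of this ylide and this alkyne do when they meet, and what number belongs to the reaction they make?

The ring of atoms in which the bonds change has five members, C7, N1, C5, C8 and C4, and it belongs to this reaction as drawn: `CC/[CH:7]=[N+:1](/C)[CH2-:5].CS[C:8]#[CH:4]>>CC[C@@H:7]1[N:1](C)[CH2:5][C:8](SC)=[CH:4]1`. As drawn, from left to right, this step is a 1,3-dipolar cycloaddition of an azomethine ylide to an alkyne.

The left-hand molecule is the ylide: C7 is double-bonded to N1, N1 bears the positive charge, and C5 is a methylene end with the negative charge. C7 carries an ethyl group and one hydrogen, and N1 carries a methyl group. Its partner is a terminal alkyne: C4 holds the hydrogen, and C8 holds a methylthio group. The product side has one neutral molecule, a dihydropyrrole, whose ring has five atoms, one of them nitrogen.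

Two bonds are new there. C7-C4 forms between the ethyl-bearing carbon and the hydrogen-bearing alkyne carbon, and C5-C8 forms between the methylene end and the sulfur-bearing carbon. C7-N1 drops to a single bond, and C4-C8 drops to a double bond, the one double bond of the ring. The formal charges on N1 and C5 are gone in the drawing of the product. C7 now has four different groups on it and is drawn as a stereocentre of one configuration.

For both reaction energies the reactant side's energy is taken off the product side's: a difference between the separate, relaxed molecules of the two sides; throughout this class two molecules become one; energies, geometries and harmonic frequencies alike come from B3LYP-D3(BJ)/def2-SVP, gas phase; each species counts as an ideal gas at 1 atm, 298.15 K. This step has an electronic reaction energy of -86.3 kcal/mol; in free energy it stands at -66.6 kcal/mol: a correction of +19.7 kcal/mol. +15.5 kcal/mol is the entropy term by itself: two freely moving molecules have become one, which trades translation and rotation for vibration; the remaining +4.2 kcal/mol of the correction comes from zero-point energy and thermal enthalpy. Over all 22,021 computed steps in which two molecules become one, whatever their class, none larger than 28 non-hydrogen atoms, the correction has a median of +18.1 kcal/mol, and four in five lie between +16.1 kcal/mol and +19.7 kcal/mol; a step of an unknown class can go by this: add 18.1 kcal/mol to its electronic reaction energy, give or take 2.0 kcal/mol. The margin is too narrow for some kinds of joining, though, whose correction is only about 15 kcal/mol. Narrowed to this class (482 counted steps) the median correction is +17.9 kcal/mol and four in five fall between +16.3 kcal/mol and +19.5 kcal/mol; this step's own correction lies over that range. The class's rule gives a further step's reaction energy in free energy as its electronic reaction energy plus 17.9 kcal/mol, give or take 1.6 kcal/mol (how far that range reaches from its median); such a margin covers the correction alone and says nothing of how accurate either reaction energy is. For this step the coarser estimate is -68.2 kcal/mol, the computed value -66.6 kcal/mol: 1.6 kcal/mol away, inside the coarser rule's margin of 2.0 kcal/mol. With the class known, -86.3 kcal/mol plus 17.9 kcal/mol comes to -68.4 kcal/mol, which leaves 1.8 kcal/mol to the computed -66.6 kcal/mol, outside the class's margin of 1.6 kcal/mol; of the two the rule by the count of molecules lands nearer.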